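`[CH2:8]=[O+:1][O-:9].CO[C:2]1=[CH:6]CCCC1=O`

Which bonds have to be made, C8-C2 and O9-C6, can be read off the drawing: `[CH2:8]=[O+:1][O-:9].CO[C:2]1=[CH:6]CCCC1=O>>CO[C@@:2]12C(=O)CCC[C@@H:6]1[O:9][O:1][CH2:8]2`. As drawn, from left to right, this step is a 1,3-dipolar cycloaddition of a carbonyl oxide to an alkene. Two molecules stand on the left. The carbonyl oxide `[CH2:8]=[O+:1][O-:9]` is a chain of three atoms: the methylene carbon C8 is double-bonded to O1, which carries the positive charge, and O1 is singly bonded to O9, which carries the negative charge. The alkene `CO[C:2]1=[CH:6]CCCC1=O` is a ketone in a six-membered ring. Its ring double bond joins C2 and C6. C2 bears a methoxy group and is bonded to the ketone carbon; C6 bears one hydrogen and is bonded to a ring methylene. One neutral molecule stands on the right, `CO[C@:2]12[CH2:8][O:1][O:9][C@H:6]1CCCC2=O`. C8-C2 is a new bond from the methylene end of the dipole to the methoxy-bearing carbon, and O9-C6 is a new bond from the negatively charged oxygen to the hydrogen-bearing carbon. C8-O1 drops to a single bond, and C2-C6 drops to a single bond. The product holds a five-membered ring with two neighbouring oxygens, fused to the six-membered ring of the ketone. The new ring runs through C8, O1, O9, C6 and C2. The energies are electronic, in the gas phase; both levels are run on one set of geometries, from B3LYP-D3(BJ)/def2-SVP; each reaction energy is taken between the separate, relaxed molecules of the two sides. For this step the calculation gives a reaction energy of -60.2 kcal/mol at B3LYP-D3(BJ)/def2-SVP and of -65.3 kcal/mol at ωB97M-V/def2-TZVP: a shift of -5.1 kcal/mol. Within the class, over 241 counted steps, the median shift is -4.2 kcal/mol and eight of ten fall between -5.1 kcal/mol and -3.0 kcal/mol; this step is among those counted and lies at the lower end of that span. Given a further step of the class, the class's rule gives that step's reaction energy at ωB97M-V/def2-TZVP as the one at B3LYP-D3(BJ)/def2-SVP less 4.2 kcal/mol; 1.2 kcal/mol is the margin, as far as that span reaches from the median; the margin tells how well the one level can stand in for the other in this class, not how accurate either is. This step by the rule: -60.2 kcal/mol less 4.2 kcal/mol comes to -64.4 kcal/mol, against -65.3 kcal/mol at ωB97M-V/def2-TZVP; the two values lie 0.9 kcal/mol apart, inside the margin.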